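The bonds to be made in `O=C1CC[N+:6](=[CH2:5])[N-:2]1.C[C:8]#[C:7]c1cccc(Cl)c1>>C[C:8]1=[C:7](c2cccc(Cl)c2)[N:2]2C(=O)CC[N:6]2[CH2:5]1` are C5-C8 and N2-C7, and no bond of the drawing has to be broken. The step drawn here, read from left to right, is a 1,3-dipolar cycloaddition of an azomethine imine to an alkyne. The azomethine imine `O=C1CC[N+:6](=[CH2:5])[N-:2]1` is built on a five-membered ring of a carbonyl carbon, two methylene carbons, N6 and N2. N2 carries the formal negative charge and has two neighbours, the carbonyl carbon and N6. N6 carries the formal positive charge and has three neighbours: N2, a ring methylene carbon and C5, an exocyclic methylene carbon joined to it by a double bond. C5 bears two hydrogens. The alkyne `C[C:8]#[C:7]c1cccc(Cl)c1` has two different ends: C8 carries a methyl group, and C7 carries a phenyl ring with chlorine at its meta position. Of these two alkyne carbons, the one with the methyl group is the partner of C5, and the one with the aryl ring is the partner of N2. C5-N6 drops to a single bond, and C8-C7 is drawn as a triple bond on the left of the arrow and as a double bond on the right. The product `C[C:8]1=[C:7](c2cccc(Cl)c2)[N:2]2C(=O)CC[N:6]2[CH2:5]1` bears no formal charges. Its second five-membered ring consists of C8, C7, N2, N6 and C5, and the two rings share the bond between the nitrogens. A solvent model enters by single points alone, on the geometries optimised in the gas phase; as its zero a barrier has the separated molecules; all barriers rest on electronic energies from B3LYP-D3(BJ)/def2-SVP. For this step the calculation gives a barrier of 5.9 kcal/mol in the gas phase and of 10.1 kcal/mol in a conductor-like polarizable continuum model of acetonitrile, and the shift is +4.2 kcal/mol. In the class as counted, 187 steps, this change of medium moves the barrier by +3.1 kcal/mol in the median; +1.7 kcal/mol to +5.7 kcal/mol covers eight of ten steps; this step is one of the counted; it lies within that span. For a further step that belongs to this class, the class's rule gives that step's barrier in the conductor-like model of acetonitrile as the one in the gas phase plus 3.1 kcal/mol, the margin being 2.6 kcal/mol (so far does the span reach from its median); the margin tells how well the one medium's barrier can stand in for the other's, nothing on the continuum model's accuracy; the margin of this class is larger than half of its median shift (2.6 kcal/mol against 3.1 kcal/mol): in eight of ten counted steps the barrier shifts the same way, by +1.7 kcal/mol at one end and +5.7 kcal/mol at the other. Carried out on this step, the rule gives 5.9 kcal/mol plus 3.1 kcal/mol, that is 9.0 kcal/mol, beside 10.1 kcal/mol computed in the conductor-like model of acetonitrile, so that 1.1 kcal/mol lies between the two, inside the margin; had nothing been added, 4.2 kcal/mol would lie between the two.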